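The drawing to start from is `COc1ccc([C:8]2=[CH:1][CH2:9][CH2:4]2)cc1>>COc1ccc([C:8]([CH:1]=[CH2:9])=[CH2:4])cc1`. On the left stands a four-membered carbon ring with one substituent, a para-methoxyphenyl group, and that group sits on C8. C8 is one end of the ring double bond, and C1 is the other end, with one hydrogen on it. The two remaining ring carbons, C9 and C4, are plain methylene groups: C9 is joined to C1, C4 is joined to C8, and the two methylene carbons are joined to each other. So the aryl group stands directly on an alkene carbon of the ring, while the methoxy group stands on the far side of the benzene ring, para to the link to C8. Nothing but hydrogen sits on C1, C9 or C4.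

As drawn, from left to right, this step is an electrocyclic ring opening of a cyclobutene.

Reading the two sides against each other, I see the same atoms in both, and every hydrogen stays on its carbon. C9-C4 breaks, and this is the bond that opens the ring. C1-C8 drops to a single bond. C9-C1 rises to a double bond, and C8-C4 rises to a double bond. The benzene ring, the methoxy group and the link from the aryl group to C8 stay as drawn. What is new in `[CH2:9]=[CH:1][C:8](=[CH2:4])c1ccc(OC)cc1` is an open chain with two carbon-carbon double bonds, with C4 and C9 as its two methylene ends and the aryl group on the inner carbon C8.

Counted from the reactant at its lowest located minimum: electronic energies, gas phase, geometries from B3LYP-D3(BJ)/def2-SVP throughout.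

This step's barrier is 36.3 kcal/mol at B3LYP/def2-SVP and 35.6 kcal/mol at B3LYP-D3(BJ)/def2-SVP: it moves by -0.7 kcal/mol.

In its class, 208 steps computed alike, the same change comes to -0.7 kcal/mol in the median and to between -1.0 kcal/mol and +0.1 kcal/mol in eight of ten: this step lies inside that span.

A next step of this class computed alike: its barrier at B3LYP/def2-SVP plus the class's median, give or take 0.8 kcal/mol, is what to expect at B3LYP-D3(BJ)/def2-SVP: it held in eight of ten or more of these steps.

Tried on this step: 35.6 kcal/mol expected, 35.6 kcal/mol found at B3LYP-D3(BJ)/def2-SVP: off by 0.0 kcal/mol, inside the allowance.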